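Which groups sit on or next to the reacting atoms in `C[SiH:6](C)[O:1]/[CH:5]=[CH:9]\[CH:4]=[N:2]\c1cc(F)cc(F)c1>>C[SiH:6](C)[N:2](c1cc(F)cc(F)c1)/[CH:4]=[CH:9]\[CH:5]=[O:1]`? In the reactant, Si6 bears two methyl groups and one hydrogen, and its fourth bond goes to O1. N2 bears a phenyl group with fluorine on both meta positions, and it is doubly bonded to C4.

As drawn, from left to right, this step is a 1,5-shift of a silyl group from oxygen to nitrogen.

What links O1 to N2? A chain of three carbons does. O1 is bonded to C5, C5 is doubly bonded to C9, C9 is singly bonded to C4, and C4 is doubly bonded to N2, which makes the nitrogen end an imine. Each of the three carbons carries one hydrogen, and no substituent stands on the chain. Across the double bond between C5 and C9, O1 and C4 are drawn cis. Across the double bond between C4 and N2, the aryl group is drawn trans to C9. The molecule is neutral, with no formal charge on any atom.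

Which bonds change? Six do: one forms, one breaks, and four change order. At silicon, N2-Si6 forms and O1-Si6 breaks. Along the chain, C4-C9 rises to a double bond and C5-O1 rises to a double bond, while N2-C4 drops to a single bond and C9-C5 drops to a single bond.

What is new in the product? The nitrogen N2 now bears the silyl group, the aryl group and C4, with three single bonds. The carbon C5 is now an aldehyde carbon, doubly bonded to O1. The new double bond between C4 and C9 is drawn with N2 and C5 cis. Reactant and product are isomers.

Counted from the reactant at its lowest located minimum; in this class one molecule passes through the saddle point; all at B3LYP-D3(BJ)/def2-SVP in the gas phase, the geometries and harmonic frequencies too. Zero-point energy is what a molecule's vibrations keep at absolute zero; a barrier takes in its change from starting point to saddle point. In electronic energy 8.0 kcal/mol, with zero-point energy 8.3 kcal/mol: this reaction's correction comes to +0.3 kcal/mol. 46 reactions of the class are counted: their median correction is +0.5 kcal/mol, and four of five run from +0.3 kcal/mol to +0.9 kcal/mol. Adding 0.5 kcal/mol to the electronic barrier of each of these reactions gave the one with zero-point energy to within 0.4 kcal/mol in at least four cases in five: the margin to keep. Here: 8.0 kcal/mol plus 0.5 kcal/mol makes 8.5 kcal/mol, against 8.3 kcal/mol computed: 0.2 kcal/mol apart, inside the margin.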